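The two reactants are `C[CH:5]=[N+:8]=[N-:3]` and `CC(=O)O[CH:4]=[C:9](C)C`. In the first, C5 carries a methyl group and one hydrogen and is joined to N8, which bears the formal positive charge; N8 is joined in turn to the terminal N3, which bears the formal negative charge. In the second, C4 carries the oxygen of the acetoxy group and one hydrogen, while its neighbour C9 carries two methyl groups. The product `CC(=O)O[C@@H:4]1[C@@H:5](C)[N:8]=[N:3][C:9]1(C)C` is a five-membered ring in which both formal charges are gone. To reach it, C5-C4 forms and N3-C9 forms. C5-N8 drops to a single bond and C4-C9 drops to a single bond. The reacting atoms C5, N8, N3, C9 and C4 form a ring of five atoms at the transition state. The disubstituted carbon C9 thus ends up on nitrogen, and the oxygen-bearing carbon C4 ends up beside the methyl-bearing C5.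

How high does this saddle point lie, and how firmly is that height fixed once the geometries are fixed? Does another functional or another basis set on the same structures give another number? Does a continuum around the molecules move it? A barrier is a number only within a convention, and here what follows is electronic energy at ωB97M-V/def2-TZVP on geometries from B3LYP-D3(BJ)/def2-SVP in the gas phase wherever nothing else is named, with each barrier counted from the separated molecules. Within that convention the cycloaddition has a 14.8 kcal/mol barrier in electronic energy above the separated molecules at ωB97M-V/def2-TZVP//B3LYP-D3(BJ)/def2-SVP in the gas phase.

The same structures can be re-evaluated with other methods, and then the barrier in electronic energy above the separated molecules in the gas phase, always with the saddle point and the minima on both sides as optimised at B3LYP-D3(BJ)/def2-SVP, comes to 11.3 kcal/mol at B3LYP-D3(BJ)/def2-SVP, 10.0 kcal/mol at B3LYP-D3(BJ)/6-31G(d), 13.5 kcal/mol at M06-2X/6-311+G(d,p), 16.5 kcal/mol at M06-2X/def2-TZVP and 14.8 kcal/mol at ωB97M-V/def2-TZVP. Each of these values can be referred to the method that produced the geometries. For the change of basis set alone, set against B3LYP-D3(BJ)/def2-SVP, B3LYP-D3(BJ)/6-31G(d)//B3LYP-D3(BJ)/def2-SVP lowers the barrier, counted from the separated molecules, by 1.3 kcal/mol, both in electronic energy in the gas phase. With the other functional, set against B3LYP-D3(BJ)/def2-SVP, M06-2X/6-311+G(d,p)//B3LYP-D3(BJ)/def2-SVP raises the barrier, counted from the separated molecules, by 2.1 kcal/mol, both in electronic energy in the gas phase. With that functional and the triple-zeta basis, set against B3LYP-D3(BJ)/def2-SVP, M06-2X/def2-TZVP//B3LYP-D3(BJ)/def2-SVP raises the barrier, counted from the separated molecules, by 5.2 kcal/mol, both in electronic energy in the gas phase.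

The medium comes next, with four continuum descriptions applied to the unchanged geometries. For toluene, going from the gas phase to a conductor-like polarizable continuum model of toluene at B3LYP-D3(BJ)/def2-SVP, in electronic energy, moves the barrier, counted from the separated molecules, by 0.8 kcal/mol, which counts as about the same. In the second toluene model, going from the gas phase to the SMD (solvation model based on density) continuum model of toluene at B3LYP-D3(BJ)/def2-SVP, in electronic energy, moves the barrier, counted from the separated molecules, by 0.7 kcal/mol, which counts as about the same. For acetonitrile, going from the gas phase to a conductor-like polarizable continuum model of acetonitrile at B3LYP-D3(BJ)/def2-SVP, in electronic energy, raises the barrier, counted from the separated molecules, by 1.6 kcal/mol. In the second acetonitrile model, going from the gas phase to the SMD (solvation model based on density) continuum model of acetonitrile at B3LYP-D3(BJ)/def2-SVP, in electronic energy, moves the barrier, counted from the separated molecules, by 1.0 kcal/mol, which counts as about the same.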